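For the step `COC(=O)[C:6]1=[CH:1][C@@H:5]2[C@@](C)(OC)C[C@H:9]1[O:3][C:2]2=O>>COC(=O)[C:6]1=[CH:9]C[C@](C)(OC)[CH:5]=[CH:1]1.O=[C:2]=[O:3]`, how does the path run from the reactant end to the product end, and how high is its barrier?

The reactant is bicyclic: a six-membered carbon ring is bridged by a lactone. C6 carries the ester group and is double-bonded to C1. C5 carries one hydrogen and is bonded to C1, to C2 and to the carbon with the methyl and methoxy groups. C9 carries one hydrogen and is bonded to C6, to O3 and to a methylene carbon. C2 is the carbonyl carbon of the bridge and is bonded to O3. Two bonds break, C5-C2 and C9-O3, and the bridge leaves as `O=[C:2]=[O:3]`, with `COC(=O)[C:6]1=[CH:9]C[C@](C)(OC)[CH:5]=[CH:1]1` remaining. In the ring, C5-C1 and C6-C9 rise to double bonds and C1-C6 drops to a single bond, while O3-C2 rises to a double bond.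

The step drawn here, read from left to right, is a retro-Diels-Alder loss of carbon dioxide from the bicyclic adduct of a 2-pyrone and an alkene.

The forecaster reasoned that no intermediate was possible, so the path should pass through a single transition state. It reasoned that positive character would build at C9 as C9-O3 stretched, and that the new C6-C9 double bond would be conjugated with the ester. It judged carbanion character on C2 to be less favourable, so C9-O3 should change before C5-C2. The forecaster thought the gain in conjugation too small for an early transition state, and it expected one roughly midway between reactant and products. The forecaster guessed a value for the barrier as well.

What follows is electronic energy at B3LYP-D3(BJ)/def2-SVP in the gas phase wherever nothing else is named, with each barrier counted from the minimum at the reactant end of the path. Charges are IAO charges and bond orders are Wiberg bond orders in the IAO basis.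

The atoms to watch are C9, O3, C5 and C2: 26% into the stretch of the path in which the bonds change, the electronic energy at B3LYP-D3(BJ)/def2-SVP in the gas phase stands at 22.7 kcal/mol above the minimum at the reactant end of the path; C5-C2 is 1.61 Å long (bond order 0.83), C9-O3 is 1.90 Å long (0.61).

Where does the transition state lie? The transition state comes at 51% of the stretch of the path in which the bonds change. The blind forecast that the transition state would be central holds: the two breaking bonds have made 55% of their change in bond order at the transition state, on average: by that measure (under 40% early, over 60% late) it is central; where it lies on the way, in per cent of the stretch, is another measure.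

For the height of this saddle point, the calculation gives a barrier in electronic energy above the minimum at the reactant end of the path at ωB97M-V/def2-TZVP//B3LYP-D3(BJ)/def2-SVP in the gas phase that comes to 37.6 kcal/mol. The path's own profile has a barrier in electronic energy above the minimum at the reactant end of the path at B3LYP-D3(BJ)/def2-SVP in the gas phase that comes to 31.2 kcal/mol. The blind forecast of 31.0 kcal/mol for the barrier in electronic energy above the minimum at the reactant end of the path at B3LYP-D3(BJ)/def2-SVP in the gas phase lies 0.2 kcal/mol under the calculated value and counts as a hit.

Do C9-O3 and C5-C2 change together or one after the other? The blind forecast that C9-O3 would change before C5-C2 along the path holds: along the path C9-O3 changes before C5-C2. In terms of bond order, C9-O3 is half changed at 39% of the stretch of the path in which the bonds change, and C5-C2 is half changed at 57% of that stretch. For the shape of the whole path, the blind forecast that the path would run in one stage holds: the path has a single stage.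

Next come C5-C2 and C9-O3 once more: 76% into the stretch of the path in which the bonds change, the electronic energy at B3LYP-D3(BJ)/def2-SVP in the gas phase stands at 22.5 kcal/mol above the minimum at the reactant end of the path; C5-C2 is 2.13 Å long (bond order 0.22), C9-O3 is 2.32 Å long (0.08).

At 76% of that stretch the path is not yet at its end: the energy there lies 30.6 kcal/mol above the minimum at the product end of the path. The step has a reaction energy in electronic energy between the minima at the two ends of the path at B3LYP-D3(BJ)/def2-SVP in the gas phase that comes to -8.1 kcal/mol.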